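A ring of six reacting atoms at the saddle point carries every bond change of this reaction: `[H]/N=C(/C[CH:9]([NH2:5])[CH3:1])[C:2](C)=[O:3]>>[H]/N=C(/C/[CH:9]=[N:5]/[H])[C:2](C)([OH:3])[CH3:1]`. In this step a carbon-carbon bond forms, a hydrogen-oxygen bond forms, a carbon-carbon bond breaks, a hydrogen-nitrogen bond breaks, a carbon-nitrogen single bond becomes a double bond and a carbon-oxygen double bond becomes a single bond; the steps of its class, steps that start from one molecule, taken from a public data set and computed anew, all share this pattern of bonds between the same elements. In the steps of one class the same bonds change and the same ones share an atom; the members have at most 10 non-hydrogen atoms.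

The reactant is an open chain with three functional groups. At one end stands a ketone: C2 bears a methyl group and is double-bonded to O3. C2 is also joined to the carbon of an imine whose nitrogen bears one hydrogen. That imine carbon bears a methylene group, which links it to C9. C9 bears one hydrogen, the methyl carbon C1 and the nitrogen N5 of a primary amine; N5 bears H5 and one further hydrogen. Two carbons therefore separate C2 from C9 along the chain: the imine carbon and the methylene carbon.

On the carbon side, C9-C1 breaks and C1-C2 forms. On the heteroatom side, N5-H5 breaks and O3-H5 forms. C9-N5 rises to a double bond, and C2-O3 drops to a single bond.

The product is new in two places. C2 is now the carbon of a tertiary alcohol, bearing two methyl groups, the imine carbon and the hydroxyl oxygen O3 with the former H5. C9 is now the carbon of a second imine: it bears one hydrogen and the methylene group, and N5 bears one hydrogen.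

In this class one molecule passes through the saddle point; its barriers here are measured from the minimum at the reactant end of the path, at B3LYP-D3(BJ)/def2-SVP, on that level's own geometries and harmonic frequencies, the gas ideal at 1 atm, 298.15 K. From electronic to Gibbs free energy a barrier adds three changes: zero-point energy, thermal enthalpy, and entropy times minus the temperature. For this step the calculation gives 61.1 kcal/mol in electronic energy and 59.6 kcal/mol in free energy: its correction is -1.5 kcal/mol. 53 of this class's steps give a median correction of -2.5 kcal/mol; their middle four fifths span -3.8 kcal/mol to -1.2 kcal/mol; the step told here lies inside that range. To estimate a further step of this class, take 2.5 kcal/mol off its electronic barrier and expect to be within 1.3 kcal/mol, as for at least four in five counted steps. Tried on this step: 61.1 kcal/mol with 2.5 kcal/mol taken off comes to 58.6 kcal/mol; the calculation gives 59.6 kcal/mol: 1.0 kcal/mol off, inside the margin.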